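`CC[C:2]#[N+:7][CH2-:9].C[C:1]#[C:3]Br`

Two bonds have to be made: C2-C1 forms and C9-C3 forms. Nothing is broken outright. That is my starting point.

I look at the partners. One is `CC[C:2]#[N+:7][CH2-:9]`. It carries an ethyl group on C2, a triple bond from C2 to the positively charged N7, and a methylene end, C9, with the negative charge. The other is `C[C:1]#[C:3]Br`, an alkyne with a methyl group on C1 and bromine on C3.

I pair the ends. C2 goes to the methyl-bearing C1. C9 goes to the bromine-bearing C3. C2, N7 and C9 are already linked in a chain, and C1 is already joined to C3, so a ring closes.

I draw the product: `CC[C:2]1=[N:7][CH2:9][C:3](Br)=[C:1]1C`. I count its ring atoms: C2, N7, C9, C3, C1. Five. The formal charges on N7 and C9 are gone. The alkyne link C1-C3 drops to a double bond. C2 now holds a double bond to N7. C9 remains a methylene, now bonded to N7 and C3. Ethyl, methyl and bromine stay where they were.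

That settles the bookkeeping. Now the energy. The saddle point and the minima on both sides were optimised at B3LYP-D3(BJ)/def2-SVP in the gas phase. Every other level is a single point on those structures.

My questions are these. How high is the barrier at the geometry's own level? What does each of the other levels give for it? How much energy is released on closing the ring? By how much does each level differ from the geometry's own?

One convention before any number: what follows is electronic energy at B3LYP-D3(BJ)/def2-SVP in the gas phase wherever nothing else is named, with each barrier counted from the separated molecules.

I take the barriers, level by level. With the saddle point and the minima on both sides kept as optimised at B3LYP-D3(BJ)/def2-SVP, the barrier in electronic energy above the separated molecules in the gas phase comes to 6.2 kcal/mol at B3LYP-D3(BJ)/def2-SVP, 5.7 kcal/mol at PBE0-D3(BJ)/def2-SVP, 6.7 kcal/mol at PBE0-D3(BJ)/def2-TZVP and 8.7 kcal/mol at ωB97X-D/def2-SVP.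

Next the reaction energies, in the same order of levels. At the geometry's own level the calculation gives a -99.1 kcal/mol reaction energy in electronic energy between the separate, relaxed molecules of the two sides at B3LYP-D3(BJ)/def2-SVP in the gas phase. The next level yields a -109.2 kcal/mol reaction energy in electronic energy between the separate, relaxed molecules of the two sides at PBE0-D3(BJ)/def2-SVP//B3LYP-D3(BJ)/def2-SVP in the gas phase. With the triple-zeta basis set I get a -105.5 kcal/mol reaction energy in electronic energy between the separate, relaxed molecules of the two sides at PBE0-D3(BJ)/def2-TZVP//B3LYP-D3(BJ)/def2-SVP in the gas phase. The remaining level returns a -106.3 kcal/mol reaction energy in electronic energy between the separate, relaxed molecules of the two sides at ωB97X-D/def2-SVP//B3LYP-D3(BJ)/def2-SVP in the gas phase.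

Now the shifts of the barrier, same order again. I start here: set against B3LYP-D3(BJ)/def2-SVP, PBE0-D3(BJ)/def2-SVP//B3LYP-D3(BJ)/def2-SVP moves the barrier, counted from the separated molecules, by 0.5 kcal/mol, which counts as about the same, both in electronic energy in the gas phase. I move on: set against B3LYP-D3(BJ)/def2-SVP, PBE0-D3(BJ)/def2-TZVP//B3LYP-D3(BJ)/def2-SVP moves the barrier, counted from the separated molecules, by 0.5 kcal/mol, which counts as about the same, both in electronic energy in the gas phase. One level is left: set against B3LYP-D3(BJ)/def2-SVP, ωB97X-D/def2-SVP//B3LYP-D3(BJ)/def2-SVP raises the barrier, counted from the separated molecules, by 2.5 kcal/mol, both in electronic energy in the gas phase.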